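When somebody quotes "the barrier" for this step, which number do they mean, and how high is it?

Begin with the drawing: `Br[C:2]#[N+:3][O-:7].CS(=O)(=O)/[CH:5]=[CH:8]/C>>CS(=O)(=O)[C@H:5]1[C:2](Br)=[N:3][O:7][C@@H:8]1C`. In the first molecule the bromine sits on C2, and N3 stands between C2 and the terminal oxygen O7. N3 carries the formal plus charge and O7 the formal minus charge. In the second molecule C5 and C8 share a double bond. C5 bears the methylsulfonyl group, C8 bears a methyl group, and each carries one hydrogen. C2-C5 and O7-C8 are the two bonds that form, C2-N3 drops from a triple to a double bond, and C5-C8 drops to a single bond. The product ring holds five atoms: C2, N3, O7, C8 and C5.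

The step drawn here, read from left to right, is a 1,3-dipolar cycloaddition of a nitrile oxide to an alkene.

From the structures one would expect the bromine on C2 to make the dipole quite reactive. The forecaster reasoned that the bromine would lower the frontier orbital energies of the dipole. The forecaster thought that a double bond with a substituent on each carbon would cost something. The forecaster concluded its figure for the barrier by balancing the reactive dipole against that alkene. The forecaster expected the step to release energy, because a carbon-carbon pi bond and the weak pi character of the dipole would give way to two sigma bonds in a five-membered ring.

Now to the calculation. To fix the convention, here the level is ωB97M-V/def2-TZVP//B3LYP-D3(BJ)/def2-SVP in the gas phase, energies are told in electronic energy and a barrier is measured from the separated molecules, save where something else is named. The saddle point stands at a barrier of 8.6 kcal/mol at ωB97M-V/def2-TZVP//B3LYP-D3(BJ)/def2-SVP in the gas phase, in electronic energy, above the separated molecules.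

The blind forecast of 13.0 kcal/mol for the barrier in electronic energy above the separated molecules at ωB97M-V/def2-TZVP//B3LYP-D3(BJ)/def2-SVP in the gas phase turned out 4.4 kcal/mol too high.

With the zero-point term included, the climb comes out as a barrier of 9.4 kcal/mol at ωB97M-V/def2-TZVP//B3LYP-D3(BJ)/def2-SVP in the gas phase, in electronic energy with zero-point energy, above the separated molecules. Enthalpy comes next, with a barrier of 8.5 kcal/mol at ωB97M-V/def2-TZVP//B3LYP-D3(BJ)/def2-SVP in the gas phase, in enthalpy, above the separated molecules.

The free energy of activation is the Gibbs energy of the transition state minus that of the starting molecules, at a given temperature and standard state. With every vibration treated as harmonic, the calculation has a barrier of 21.8 kcal/mol at ωB97M-V/def2-TZVP//B3LYP-D3(BJ)/def2-SVP in the gas phase, in free energy (harmonic, 1 atm), above the separated molecules. A separate treatment of the low modes gives a barrier of 21.9 kcal/mol at ωB97M-V/def2-TZVP//B3LYP-D3(BJ)/def2-SVP in the gas phase, in free energy (low modes after Grimme, 1 atm), above the separated molecules. Then comes the change of standard state, and the harmonic route arrives at a barrier of 19.9 kcal/mol at ωB97M-V/def2-TZVP//B3LYP-D3(BJ)/def2-SVP in the gas phase, in free energy (harmonic, 1 M), above the separated molecules. The route with the low modes arrives at a barrier of 20.1 kcal/mol at ωB97M-V/def2-TZVP//B3LYP-D3(BJ)/def2-SVP in the gas phase, in free energy (low modes after Grimme, 1 M), above the separated molecules.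

That leaves the question of where the step leads. The step shows a reaction energy of -46.1 kcal/mol at ωB97M-V/def2-TZVP//B3LYP-D3(BJ)/def2-SVP in the gas phase, in electronic energy, between the minima at the two ends of the path. The geometry level has a reaction energy of -38.9 kcal/mol at B3LYP-D3(BJ)/def2-SVP in the gas phase, in electronic energy, between the minima at the two ends of the path. The separated molecules give a reaction energy of -57.2 kcal/mol at ωB97M-V/def2-TZVP//B3LYP-D3(BJ)/def2-SVP in the gas phase, in electronic energy, between the separate, relaxed molecules of the two sides.

The blind forecast of -41.0 kcal/mol for the reaction energy in electronic energy between the separate, relaxed molecules of the two sides at ωB97M-V/def2-TZVP//B3LYP-D3(BJ)/def2-SVP in the gas phase turned out 16.2 kcal/mol too high.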